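Nothing is taken on trust here; each claim waits for its number.

Begin at the reactant end, where two separate molecules stand. One is `[CH:1]#[N+:7][CH2-:8]`, a chain of three heavy atoms: the carbon C1, the nitrogen N7 with a formal positive charge, and the methylene carbon C8 with a formal negative charge. The other is `CN(C)C(=O)[C:4](C)=[CH2:3]`, an alkene whose carbon C4 carries a methyl group and the dimethylamide group, while C3 is a plain methylene end. The product is `CN(C)C(=O)[C@@:4]1(C)[CH:1]=[N:7][CH2:8][CH2:3]1`, a ring of five atoms.

What has to happen can be read from the drawings. C1-C4 forms, and C8-C3 forms. C4-C3 drops to a single bond, and C1-N7 drops from a triple to a double bond. In the product, C4 holds four carbon neighbours: C1, C3, the methyl group and the carbonyl carbon of the amide.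

The drawings leave several things open. Where do the four carbon atoms stand at the start of the stretch in which the bonds change, and what has the energy become there? Where on that stretch does the transition state lie? How high is the barrier? Does one of the two new bonds run ahead of the other? Is there any halt on the way?

Two conventions must be fixed, or the numbers mean nothing. On energies: what follows is electronic energy at B3LYP-D3(BJ)/def2-SVP in the gas phase wherever nothing else is named, with each barrier counted from the complex of the two partners. On the bonding measures: charges are IAO charges and bond orders are Wiberg bond orders in the IAO basis.

Now the start of the stretch. The things to look at are the two gaps between the partners, one at each end of the three-atom chain. The calculation finds that at 2% of the stretch of the path in which the bonds change the electronic energy at B3LYP-D3(BJ)/def2-SVP in the gas phase is 7.8 kcal/mol above the complex of the two partners, with C1-C4 at 2.69 Å (bond order 0.06), C8-C3 at 2.87 Å (0.05).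

The next thing to know is the position of the top. As computed, the transition state lies at 36% of the stretch of the path in which the bonds change. A position alone says nothing about the state of the bonds, and here judged by how far the bond changes have come, the transition state is early.

How high is that top? The path itself shows a barrier in electronic energy above the complex of the two partners at B3LYP-D3(BJ)/def2-SVP in the gas phase that comes to 12.0 kcal/mol. A sceptic asks whether one functional can be relied on for this; single points on the same geometries yield a barrier in electronic energy above the complex of the two partners at ωB97M-V/def2-TZVP//B3LYP-D3(BJ)/def2-SVP in the gas phase that comes to 12.2 kcal/mol.

Then the question of the two new bonds. C4 carries two substituents and C3 carries none, and the ends of the chain, C1 and C8, differ as well. Does this show at the top? In the calculation, C1-C4 and C8-C3 are about equally far along at the transition state. A second check lies beyond the top, at the midpoint of each bond's own change: C1-C4 reaches half of its change at 54% of the stretch of the path in which the bonds change, and C8-C3 reaches half of its change at 54% of that stretch.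

Is there a halt, a place where the system rests with one bond made? On this, the path runs in one stage.

What remains is the product end. Look once again at the same two distances, now inside the closing ring, and at the energy against the starting complex: at 97% of the stretch of the path in which the bonds change the electronic energy at B3LYP-D3(BJ)/def2-SVP in the gas phase is 42.5 kcal/mol below the complex of the two partners, with C1-C4 at 1.65 Å (bond order 0.90), C8-C3 at 1.79 Å (0.92).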